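The forecaster's first thought on seeing the structures was that the trifluoroacetyl group should lower the orbital energies of the molecule that carries it. The step in question is drawn as `C[N+:1](=[CH2:6])[N-:7]C(=O)C(F)(F)F.C1CC1[CH:5]=[CH2:4]>>C[N:1]1[CH2:6][C@H:5](C2CC2)[CH2:4][N:7]1C(=O)C(F)(F)F`. As drawn, from left to right, this step is a 1,3-dipolar cycloaddition of an azomethine imine to an alkene. Partner A is `[CH2:6]=[N+:1](C)[N-:7]C(=O)C(F)(F)F`, which bears N1, C6 and N7, and partner B is `[CH2:4]=[CH:5]C1CC1`, which bears C4 and C5.

In partner A, N1 carries a methyl group and is double-bonded to the methylene carbon C6. N1 is also singly bonded to N7, which bears the formal negative charge and the trifluoroacetyl group. In partner B, the terminal carbon C4 is double-bonded to C5, and C5 bears the cyclopropyl ring. Two bonds must form, C6-C5 and N7-C4, while C6-N1 and C5-C4 each drop to a single bond. The drawn product holds a five-membered ring with its two nitrogen atoms next to each other. The methyl group stays on N1 and the trifluoroacetyl group stays on N7 from one side of the drawing to the other.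

The forecaster reasoned that the lowered orbitals would make C6 electrophilic and that C6 would carry most of the positive charge. It thought that the cyclopropyl group would be a weak donor and that the filled orbital of the alkene would feed the empty orbital of partner A. The forecaster judged that C6 would lead and that C6-C5 would be the shorter forming bond. The forecaster expected the amide-like N7 to lag under its trifluoroacetyl group and N7-C4 to stay the longer bond. The forecaster thought partner A reactive and the conversion of two pi bonds into two sigma bonds strongly exothermic, and it inferred a barrier height from these two points. The forecaster concluded that the same two points would make the transition state early, with long forming bonds.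

The calculation now takes over, and geometry comes first. The saddle point examined here is the exo one. At the methylene end the optimised structure has a C6-C5 distance of 2.21 Å at the transition state. The forecast of 2.20 Å for C6-C5 was 0.01 Å too short, which counts as a hit. On the nitrogen side the saddle point has an N7-C4 distance of 2.27 Å. The forecast of 2.45 Å for N7-C4 was 0.18 Å too long. The path ends with a C6-C5 distance of 1.54 Å at the product end of the path and an N7-C4 distance of 1.48 Å.

How far have the bonds come at the saddle point? The charges are IAO charges and the bond orders are of Wiberg's kind, in the IAO basis, at B3LYP-D3(BJ)/def2-SVP. The two new contacts show C6-C5 with a bond order of 0.36 at the transition state and N7-C4 with a bond order of 0.28. The two bonds drawn double in the reactants show C6-N1 with a bond order of 1.40 and C5-C4 with a bond order of 1.55. C6-C5 stands at 36% of its change in bond order, and N7-C4 stands at 29% of its change in bond order. On average the two forming bonds stand at 33% of their change in bond order. The blind forecast that the transition state would be early holds: the saddle point is early.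

What remains is the energy of the step. Unless the sentence names something else, read every energy as electronic energy at ωB97M-V/def2-TZVP on geometries from B3LYP-D3(BJ)/def2-SVP in the gas phase and every barrier as measured from the separated molecules. Between the two sides of the drawing the calculation places a reaction energy of -44.8 kcal/mol between the separate, relaxed molecules of the two sides, in electronic energy at ωB97M-V/def2-TZVP//B3LYP-D3(BJ)/def2-SVP in the gas phase. The climb to the saddle point divides into the cost of bending each partner into its final shape and the attraction between the bent partners. The 15.9 kcal/mol of electronic energy to distort partner A, the 7.1 kcal/mol of electronic energy to distort partner B and the electronic interaction energy of -16.5 kcal/mol between them add up to the barrier of 6.5 kcal/mol in electronic energy above the separated molecules at B3LYP-D3(BJ)/def2-SVP in the gas phase. The electronic distortion energy of partner A at B3LYP-D3(BJ)/def2-SVP in the gas phase, 15.9 kcal/mol, is larger than that of partner B, 7.1 kcal/mol. How high the saddle point stands depends on the method applied to the same geometries. With the saddle point and the minima on both sides kept as optimised at B3LYP-D3(BJ)/def2-SVP, the barrier in electronic energy above the separated molecules in the gas phase comes to 6.5 kcal/mol at B3LYP-D3(BJ)/def2-SVP, 11.1 kcal/mol at B3LYP-D3(BJ)/def2-TZVP, 10.9 kcal/mol at M06-2X/6-311+G(d,p), 11.3 kcal/mol at ωB97X-D/6-311+G(d,p) and 12.5 kcal/mol at ωB97M-V/def2-TZVP. The blind forecast of 13.0 kcal/mol for the barrier in electronic energy above the separated molecules at ωB97M-V/def2-TZVP//B3LYP-D3(BJ)/def2-SVP in the gas phase was 0.5 kcal/mol too high, which counts as a hit.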